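`O=[C:5]1[O:9][CH2:8][C@H:4]1OC(F)(F)F>>O=[C:5]=[O:9].FC(F)(F)O[CH:4]=[CH2:8]`

`O=[C:5]1[O:9][CH2:8][C@H:4]1C(F)(F)F>>O=[C:5]=[O:9].FC(F)(F)[CH:4]=[CH2:8]`

The two reactions shown share their class: either one, taken from left to right as drawn, is a loss of carbon dioxide from a beta-lactone ([2+2] cycloreversion to an alkene).

Common to both reactions is the skeleton of the left-hand side: a single molecule built on a four-membered ring of three carbons and one oxygen. Around that ring run C5, which carries the carbonyl oxygen outside the ring, then O9, then the methylene carbon C8, then C4, which is bonded to C5. The right-hand side of each reaction holds two separate molecules: carbon dioxide, made of C5, O9 and the carbonyl oxygen, and an alkene, made of C4, C8 and the substituent. Two ring bonds are gone on the right-hand side: C4-C5 breaks and C8-O9 breaks. Of the remaining ring bonds, C4-C8 rises to a double bond and O9-C5 rises to a double bond. The one group that is changed is the substituent on C4. The trifluoromethoxy member carries a trifluoromethoxy group, bound to C4 through its oxygen; the trifluoromethyl member carries a trifluoromethyl group, bound to C4 through its carbon. In both members the group sits directly on C4, an atom whose bonds change, on the left-hand side and on the right-hand side alike.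

Lower means more negative or less positive, and a lower member is named only where the two differ by more than 1.0 kcal/mol; the reaction energies compared are electronic ones, from the single level B3LYP-D3(BJ)/def2-SVP; a reaction energy is, for both members, the difference between the separate, relaxed molecules of the two sides, left-hand side subtracted from right-hand side; the structures of reactants and products were optimised once, in the gas phase, and both media use them. In the gas phase the trifluoromethoxy member shows a reaction energy of -16.7 kcal/mol, the trifluoromethyl member one of -11.6 kcal/mol; the two differ by 5.1 kcal/mol, with the trifluoromethoxy member the lower. In a conductor-like polarizable continuum model of toluene, -15.0 kcal/mol is computed as the reaction energy of the trifluoromethoxy member, -10.1 kcal/mol as that of the trifluoromethyl member: a difference of 4.9 kcal/mol, and the trifluoromethoxy member lies lower. The difference, the trifluoromethyl member's reaction energy less the trifluoromethoxy member's, is itself a reaction energy: that of a formal exchange, the trifluoromethyl member's reaction run forwards and the trifluoromethoxy member's run backwards. Between the gas phase and the conductor-like model of toluene the shifts in reaction energy are +1.7 kcal/mol for the trifluoromethoxy member, +1.5 kcal/mol for the trifluoromethyl member; the difference reads +5.1 kcal/mol in the gas phase and +4.9 kcal/mol in the conductor-like model of toluene and so changes by 0.2 kcal/mol. The count for this class covers 196 pairs built from 106 reactions: this change of medium shifts a reaction energy by 1.4 kcal/mol and the difference within a pair by 0.3 kcal/mol, median sizes; in eight pairs out of ten the difference changes by at most 0.5 kcal/mol; a lower member is named in the gas phase in 140 pairs; in the conductor-like model of toluene that member stays lower in 133, gives way in none, and the call is too close in 7; this pair is part of that count. Given a further pair from this class, take the difference in the conductor-like model of toluene to be its value in the gas phase: within 0.5 kcal/mol of that value eight times out of ten; the lower member stays the lower in 133 of 140 pairs that can be ranked; for a single reaction energy the median shift is 1.4 kcal/mol, two times the difference's 0.3 kcal/mol or more; the 0.5 kcal/mol reflects how the differences scatter, not how accurate the continuum model is. In this pair the difference changes by 0.2 kcal/mol, within the rule's 0.5 kcal/mol; in the gas phase as in the conductor-like model of toluene, the lower reaction energy belongs to the trifluoromethoxy member.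

How often such an estimate holds was counted on some computed cases of the class; for further cases it may hold less often.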